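Two bonds have to break in `COC(=O)O[C:9]1=[CH:7][C@H:5](C)[O:6][C:1](=O)[CH2:4]1>>COC(=O)O[C:9](/[CH:7]=[CH:5]\C)=[CH2:4].O=[C:1]=[O:6]`, and you can name them straight away: C4-C1 and C5-O6. What else changes? C4-C9 rises to a double bond, C7-C5 rises to a double bond, and O6-C1 rises to a double bond. C9-C7 drops to a single bond. Now count the ring on the left, as drawn: C1, C4, C9, C7, C5 and O6, six atoms in all. The methyl group sits on C5 and the carbonate group hangs from C9. Where do the atoms end up? C1 leaves with O6 and its carbonyl oxygen as carbon dioxide, and C4, C9, C7 and C5 stay behind as the carbon chain of the diene.

The step drawn here, read from left to right, is a retro-hetero-Diels-Alder loss of carbon dioxide from a 3,6-dihydro-2-pyranone to a diene.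

The saddle point and the minima on both sides were optimised at B3LYP-D3(BJ)/def2-SVP, and you will meet two further levels as single points on those geometries. So here are your questions. How high is the saddle point? What is the reaction energy? How far do these figures differ from level to level?

Before you read any energy, note that energies are given in electronic energy at B3LYP-D3(BJ)/def2-SVP in the gas phase, unless something else is named, and a barrier is counted from the reactant at its lowest located minimum. What does the climb to the saddle point cost you? The calculation gives a barrier of 40.9 kcal/mol in electronic energy above the reactant at its lowest located minimum at B3LYP-D3(BJ)/def2-SVP in the gas phase. And for the reaction as a whole, you have a 4.7 kcal/mol reaction energy in electronic energy between the separate, relaxed molecules of the two sides at B3LYP-D3(BJ)/def2-SVP in the gas phase.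

Next, keep the same functional and change the basis set. What do you get for the climb now? Here the saddle point has a barrier of 40.2 kcal/mol in electronic energy above the reactant at its lowest located minimum at B3LYP-D3(BJ)/6-31G(d)//B3LYP-D3(BJ)/def2-SVP in the gas phase. For the reaction, you have a 6.2 kcal/mol reaction energy in electronic energy between the separate, relaxed molecules of the two sides at B3LYP-D3(BJ)/6-31G(d)//B3LYP-D3(BJ)/def2-SVP in the gas phase. How large is the shift? In electronic energy in the gas phase, the change from B3LYP-D3(BJ)/def2-SVP to B3LYP-D3(BJ)/6-31G(d)//B3LYP-D3(BJ)/def2-SVP moves the barrier, counted from the reactant at its lowest located minimum, by 0.7 kcal/mol, which counts as about the same.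

Finally, change the functional and the basis set in one move. What happens to your two figures? On those same geometries you now find a barrier of 44.5 kcal/mol in electronic energy above the reactant at its lowest located minimum at ωB97X-D/6-311+G(d,p)//B3LYP-D3(BJ)/def2-SVP in the gas phase. Beside it stands a 3.8 kcal/mol reaction energy in electronic energy between the separate, relaxed molecules of the two sides at ωB97X-D/6-311+G(d,p)//B3LYP-D3(BJ)/def2-SVP in the gas phase. And the shift this time? In electronic energy in the gas phase, the change from B3LYP-D3(BJ)/def2-SVP to ωB97X-D/6-311+G(d,p)//B3LYP-D3(BJ)/def2-SVP raises the barrier, counted from the reactant at its lowest located minimum, by 3.6 kcal/mol.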